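`COC(=O)C[N+:1](=[CH2:5])[O-:3].C1C[CH:8]=[CH:9]O1`

In the first molecule, C5 is a bare methylene end, tied by a double bond to the positively charged nitrogen N1. N1 also carries the formally negative oxygen O3 and a methylene arm that ends in a methyl ester. The second molecule is a five-membered ring with one oxygen in it. Its double bond runs between C8 and C9: C9 sits directly on the ring oxygen, and C8 is joined to a ring methylene. The reaction as drawn is `COC(=O)C[N+:1](=[CH2:5])[O-:3].C1C[CH:8]=[CH:9]O1>>COC(=O)C[N:1]1[CH2:5][C@H:8]2CCO[C@H:9]2[O:3]1`. The step drawn here, read from left to right, is a 1,3-dipolar cycloaddition of a nitrone to an alkene. Two bonds form, C5-C8 and O3-C9, and the new ring holds C5, N1, O3, C9 and C8.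

How high should the climb be? From the structures one would expect the ring oxygen to push electron density onto C8. C5 should then be the electrophilic end that meets it. The forecaster reasoned that O3 would close onto C9, and that the ether oxygen would stabilise the positive character developing there. The forecaster expected the ester arm to make the dipole a somewhat better acceptor, which should lower the barrier.

And where should the step end? The forecaster argued that two pi bonds would be traded for two sigma bonds, and that the reaction should run downhill.

Now the calculation. Unless something else is named, an energy here is an electronic energy at ωB97M-V/def2-TZVP on geometries from B3LYP-D3(BJ)/def2-SVP in the gas phase and a barrier is counted from the separated molecules. The path computed for this step runs through the endo saddle point. The calculation finds a barrier that comes to 13.4 kcal/mol above the separated molecules, in electronic energy at ωB97M-V/def2-TZVP//B3LYP-D3(BJ)/def2-SVP in the gas phase. The blind forecast of 13.5 kcal/mol for the barrier in electronic energy above the separated molecules at ωB97M-V/def2-TZVP//B3LYP-D3(BJ)/def2-SVP in the gas phase was 0.1 kcal/mol too high, which counts as a hit.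

Where does the count begin? The reactant end of the path is a minimum of its own, the complex of the two partners. From that minimum the same saddle point carries a barrier that comes to 19.0 kcal/mol above the complex of the two partners, in electronic energy at ωB97M-V/def2-TZVP//B3LYP-D3(BJ)/def2-SVP in the gas phase. Counted from the complex of the two partners the barrier in electronic energy at B3LYP-D3(BJ)/def2-SVP in the gas phase is 9.0 kcal/mol higher than counted from the separated molecules. The depth of the complex is no sharp number here: in a double-zeta basis close partners borrow each other's basis functions, and that lowers both the complex and the transition state by a few kcal/mol against the separated molecules.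

What happens when the structures stay and the level of theory changes? Level after level on the same structures (the saddle point and the minima on both sides, from B3LYP-D3(BJ)/def2-SVP), the barrier in electronic energy above the separated molecules in the gas phase reads 6.4 kcal/mol at B3LYP-D3(BJ)/def2-SVP, 12.8 kcal/mol at M06-2X/6-311+G(d,p), 14.6 kcal/mol at M06-2X/def2-TZVP, 10.0 kcal/mol at PBE0-D3(BJ)/def2-TZVP and 13.4 kcal/mol at ωB97M-V/def2-TZVP. Set against the level of the geometries, the shifts come one by one. First, from B3LYP-D3(BJ)/def2-SVP to M06-2X/6-311+G(d,p)//B3LYP-D3(BJ)/def2-SVP the barrier, counted from the separated molecules, rises by 6.4 kcal/mol; both barriers are in electronic energy in the gas phase. Next, from B3LYP-D3(BJ)/def2-SVP to M06-2X/def2-TZVP//B3LYP-D3(BJ)/def2-SVP the barrier, counted from the separated molecules, rises by 8.2 kcal/mol; both barriers are in electronic energy in the gas phase. Then, from B3LYP-D3(BJ)/def2-SVP to PBE0-D3(BJ)/def2-TZVP//B3LYP-D3(BJ)/def2-SVP the barrier, counted from the separated molecules, rises by 3.6 kcal/mol; both barriers are in electronic energy in the gas phase.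

Where does the step lead? The path shows a reaction energy that comes to -36.2 kcal/mol between the minima at the two ends of the path, in electronic energy at ωB97M-V/def2-TZVP//B3LYP-D3(BJ)/def2-SVP in the gas phase. The same path shows a reaction energy that comes to -29.9 kcal/mol between the minima at the two ends of the path, in electronic energy at B3LYP-D3(BJ)/def2-SVP in the gas phase. The step shows a reaction energy that comes to -42.4 kcal/mol between the separate, relaxed molecules of the two sides, in electronic energy at ωB97M-V/def2-TZVP//B3LYP-D3(BJ)/def2-SVP in the gas phase. The blind forecast of -31.0 kcal/mol for the reaction energy in electronic energy between the separate, relaxed molecules of the two sides at ωB97M-V/def2-TZVP//B3LYP-D3(BJ)/def2-SVP in the gas phase was 11.4 kcal/mol too high.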